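A: Start from the drawing, `N#C[C@@H:7]([CH3:1])[CH2:6][OH:3]`. C7 carries a cyano group, the methyl carbon C1 and the methylene carbon C6. C6 bears the hydroxyl oxygen O3, and O3 holds H3. H1 is one of the methyl hydrogens on C1.

B: And the products are `C=CC#N`, `C=O` and `[H][H]`. Which bonds have to go?

A: C1-H1 breaks, O3-H3 breaks and C7-C6 breaks. H1-H3 forms. C1-C7 rises to a double bond, and C6-O3 rises to a double bond. The reacting atoms H1, C1, C7, C6, O3 and H3 close a ring of six atoms in the transition state.

B: What would one expect from the structures alone?

A: The forecaster reasoned that a methyl carbon-hydrogen bond and an oxygen-hydrogen bond would both have to stretch before any product bonding could pay back. It therefore expected a costly climb. The forecaster thought that the cyano group would help somewhat by supporting the unsaturation growing at C7.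

B: And the timing?

A: The forecaster reasoned that O3-H3 should be the bond stretched with the greatest ease toward H1. It expected the pairing of the hydrogens to come first, and it expected the cleavage of C7-C6 to trail. The forecaster pictured the hydrogens as roughly midway in their transfer at the saddle point, so the transition state should be central. The forecaster concluded that the path would run in two stages, with dihydrogen expected to form and the skeleton expected to fall apart afterwards.

B: Then let us walk the path. Conventions, please.

A: For the energies, unless something else is named, an energy here is an electronic energy at B3LYP-D3(BJ)/def2-SVP in the gas phase, and a barrier is counted from the minimum at the reactant end of the path. For the bonds, bond orders are Wiberg bond orders in the IAO basis.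

B: Where do the four bonds of the ring stand near the reactant end of the stretch?

A: 2% into the stretch of the path in which the bonds change, the electronic energy at B3LYP-D3(BJ)/def2-SVP in the gas phase stands at 28.6 kcal/mol above the minimum at the reactant end of the path; H1-H3 is 1.68 Å long (bond order 0.01), C1-H1 is 1.10 Å long (0.94), C7-C6 is 1.98 Å long (0.81), O3-H3 is 0.97 Å long (0.85).

B: Where on this stretch does the top come?

A: The transition state comes at 62% of the stretch of the path in which the bonds change. On its position: the blind forecast that the transition state would be central does not hold: judged by how far the bond changes have come, the transition state is late.

B: How high is that top?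

A: The calculation gives an 80.6 kcal/mol barrier in electronic energy above the minimum at the reactant end of the path at B3LYP-D3(BJ)/def2-SVP in the gas phase. Beside it the calculation gives a 90.8 kcal/mol barrier in electronic energy above the minimum at the reactant end of the path at ωB97M-V/def2-TZVP//B3LYP-D3(BJ)/def2-SVP in the gas phase. On the height: the blind forecast of 75.0 kcal/mol for the barrier in electronic energy above the minimum at the reactant end of the path at B3LYP-D3(BJ)/def2-SVP in the gas phase came out 5.6 kcal/mol too low.

B: Now the two bonds to hydrogen that are given up. How do they relate?

A: The calculation finds that along the path O3-H3 and C1-H1 change together.

B: And the hydroxyl bond against the carbon skeleton?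

A: On that sequence: the blind forecast that O3-H3 would change before C7-C6 along the path stays open: the calculation does not settle it.

B: Does the path show any division into parts?

A: On its shape: the forecast that the path would run in two stages does not hold: the path has a single stage.

B: Last, look at the three fragments near the product end, at the new dihydrogen contact and at the three separations.

A: 97% into the stretch of the path in which the bonds change, the electronic energy at B3LYP-D3(BJ)/def2-SVP in the gas phase stands at 66.9 kcal/mol above the minimum at the reactant end of the path; H1-H3 is 0.77 Å long (bond order 0.90), C1-H1 is 2.08 Å long (0.04), C7-C6 is 2.54 Å long (0.05), O3-H3 is 1.79 Å long (0.06).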